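`[Pd:6](<-[C:5]1N(CCN1c1c(cc(cc1C)C)C)c1c(C)cc(C)cc1C)([Br:1])[C@H:2]([CH2:4]c1c(cc(cc1)-c1nc(nc(N2CCN(C)CC2)n1)N)Cl)C(=O)OC>>[PdH:6]<-1(<-[CH:4](c2c(cc(cc2)-c2nc(N3CCN(CC3)C)nc(N)n2)Cl)=[CH:2]1C(OC)=O)(<-[C:5]1N(c2c(C)cc(C)cc2C)CCN1c1c(C)cc(C)cc1C)[Br:1]` Read from the far end, a methylpiperazine ring is bonded to a triazine ring that also bears an amino group; the triazine ring is bonded to a benzene ring with a chlorine beside the bond to C4, C4 is bonded to C2, and C2, which bears a methyl ester, is bonded to Pd6. The ligands of Pd6 at the start include a dimesityl imidazolidinylidene carbene and bromide. As drawn, the step is a beta-hydride elimination at palladium. The drawing leaves it out, but at the start H4 and C4 are already held by Pd6, an agostic contact. As drawn, Pd6-H4 forms, and C4-H4 breaks; C4 joins Pd6 as part of the bound alkene. Both energies and geometries were taken from the neural network potential OrbMol v2.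

Given the drawing, the type of step and a note on the start, and no number, the forecaster reasoned that a start already held at both H4 and C4 left a stretched C4-H4 bond facing a vacant site, needing only a rotation of C4 toward the metal plane while H4 slid onto Pd6, and it pictured a barrier far below that of an open-chain alkyl still seeking such a contact. It took the carbene opposite C2 to make the metal rich enough to push electrons into the C4-H4 antibonding orbital, and it counted the bromide opposite the incoming hydride as a benefit. It judged that the ester on C2 and the chloroaryl ring on C4 made the alkene a good acceptor of back-donation, while the chlorine and the mesityl groups added only some crowding. Weighing the carbon-hydrogen and metal-carbon bonds lost against the hydride and the side-on alkene gained, it settled on a step near thermoneutral, tipped slightly uphill. Its saddle point was late: the agostic bond was already weak, so Pd6-H4 was to be almost a hydride length while C4-H4 stretched well out.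

The calculation followed the path from this start over a single saddle point to the hydride alkene form. The moving hydrogen comes first. C4-H4 is 1.21 Å before the step and 1.70 Å at the saddle; for C4-H4 in the transition structure the guess was 1.48 Å, 0.22 Å too short. Pd6-H4 is 1.54 Å in the transition structure and 1.53 Å after the step; on Pd6-H4 at the saddle the forecaster gave 1.62 Å, which is 0.08 Å too long. At the transition state the angle C4-H4-Pd6 is 86°, after the step 53°. The remaining contacts at the metal and along the alkene carbons follow. Before the step Pd6-C4 is 2.27 Å, at the saddle point 2.21 Å. Pd6-C2 is 2.06 Å before the step, 2.14 Å at the transition state and 2.24 Å after the step, and at the saddle point C2-C4 comes to 1.41 Å; it is 1.48 Å before the step and 1.37 Å after the step. Pd6-C5 is 2.06 Å before the step, 2.03 Å in the transition state and 1.99 Å after the step, and Pd6-Br1 moves from 2.44 Å before the step to 2.50 Å at the transition state and to 2.55 Å after the step. At the start C2 stands across Pd6 from C5, at the end the former H4 from Br1, and no rearranged form was examined. At the end the two groups on the bound alkene stand on one side of the double bond.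

The energies come last. OrbMol v2 approximates ωB97M-V/def2-TZVPD, and a small network trained at this level on similar steps corrected the electronic energies. Zero-point energy is missing from the electronic energies, and a hydrogen moves in this step. The scale is gas-phase electronic energy, from the first minimum. The step takes a climb of 3.7 kcal/mol to the saddle point. A single starting conformer lies behind the barrier. The forecast of 4.5 kcal/mol for the barrier turned out 0.8 kcal/mol too high. Counted from the start, the final form is 4.3 kcal/mol lower, and on the end minus the start the forecaster said 2.0 kcal/mol, which is 6.3 kcal/mol too high.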